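Start at the reactant end of the path, where you have two molecules and every bond still stands as drawn. Here is the reaction: `O=c1o[cH:6][cH:4][cH:1][cH:7]1.C/[CH:2]=[CH:5]/C(F)(F)F>>C[C@@H:2]1[C@@H:6]2OC(=O)[C@@H:7]([CH:1]=[CH:4]2)[C@H:5]1C(F)(F)F`.

The step drawn here, read from left to right, is a Diels-Alder reaction of a 2-pyrone with an alkene.

Take the ring, `O=c1o[cH:6][cH:4][cH:1][cH:7]1`. The pyrone ring has six atoms. Walk around it from the carbonyl carbon: you meet the ring oxygen, then C6, C4, C1 and C7, and C7 is joined back to the carbonyl carbon. Written with localised double bonds, the ring has C6 doubly bonded to C4 and C1 doubly bonded to C7, with a single bond between C4 and C1. Now take the alkene, `C/[CH:2]=[CH:5]/C(F)(F)F`. C2 carries the methyl group, C5 carries the trifluoromethyl group, and the double bond is C5-C2.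

Next, read the product, `C[C@@H:2]1[C@@H:6]2OC(=O)[C@@H:7]([CH:1]=[CH:4]2)[C@H:5]1C(F)(F)F`. Two bonds form. C7-C5 is a new bond between the ring carbon next to the carbonyl carbon and the carbon with the trifluoromethyl group. C6-C2 is a new bond between the ring carbon on the oxygen and the carbon with the methyl group. As drawn, no bond breaks. C5-C2 drops to a single bond. In the old ring, C7-C1 and C4-C6 each drop to a single bond, and C1-C4 rises to a double bond. The ring oxygen stays bonded to C6 and to the carbonyl carbon, and these two atoms now form a bridge from C6 to C7.

You need two conventions for what comes next. What follows is electronic energy at B3LYP-D3(BJ)/def2-SVP in the gas phase wherever nothing else is named, with each barrier counted from the complex of the two partners. By bond order is meant the Wiberg bond order in the IAO basis, by charge the IAO charge.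

As for the path, the path runs in one stage. Where does the transition state lie? The transition state lies at 48% of the stretch of the path in which the bonds change. Keep your eye on C7-C5 and C6-C2 there: the point at 48% of the stretch of the path in which the bonds change has an electronic energy at B3LYP-D3(BJ)/def2-SVP in the gas phase of 25.2 kcal/mol above the complex of the two partners, with 2.26 Å for C7-C5 (bond order 0.35), 2.17 Å for C6-C2 (0.39).

How high is the climb? The calculation puts it at a 25.2 kcal/mol barrier above the complex of the two partners, in electronic energy at B3LYP-D3(BJ)/def2-SVP in the gas phase. Beside it stands a 27.9 kcal/mol barrier above the complex of the two partners, in electronic energy at ωB97M-V/def2-TZVP//B3LYP-D3(BJ)/def2-SVP in the gas phase.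

How far have the bond changes come at the transition state? Judged by how far the bond changes have come at the transition state, 39% on average (under 40% early, over 60% late), the transition state is early; the per cent of the stretch says where it lies on the way, which is another measure.

Stay with the same atoms, C7, C5, C6 and C2, and move on along the path: the point at 75% of the stretch of the path in which the bonds change has an electronic energy at B3LYP-D3(BJ)/def2-SVP in the gas phase of 13.2 kcal/mol above the complex of the two partners, with 2.00 Å for C7-C5 (bond order 0.70), 1.85 Å for C6-C2 (0.77).

At 75% of that stretch the path is not yet at its end: the energy there lies 31.8 kcal/mol above the minimum at the product end of the path. The step has a reaction energy between the minima at the two ends of the path, in electronic energy at B3LYP-D3(BJ)/def2-SVP in the gas phase that comes to -18.6 kcal/mol.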